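`C[C:4]1(C)[O:1][CH:2]=[C:6]1c1ccccn1>>C[C:4](C)=[C:6](c1ccccn1)[CH:2]=[O:1]`

`CCC(=O)[C:6]1=[CH:2][O:1][C:4]1(C)C>>CCC(=O)[C:6]([CH:2]=[O:1])=[C:4](C)C`

The two reactions drawn here belong to one class: read from left to right, each is a four-electron ring opening of a 2H-oxete.

The same core stands in the 2-pyridyl member and the propanoyl member: each reactant holds a four-membered ring of one oxygen and three carbons, with one double bond in the ring. The ring runs from O1 to C2, on to C6, on to C4 and back to O1. C2 carries one hydrogen and is joined to C6 by the double bond, and C4 carries two methyl groups. In both reactions O1-C4 breaks, and no bond forms between atoms that stand apart in the reactant. O1-C2 rises to a double bond, C2-C6 drops to a single bond, and C6-C4 rises to a double bond. The one group that is changed sits on C6, an atom whose bonds to C2 and C4 both change order and which is bonded to C4, one end of the breaking bond. In the 2-pyridyl member, C6 is joined to a pyridine ring through the carbon beside its nitrogen; in the propanoyl member, it is joined to a ketone carbonyl carbon that bears an ethyl group. Each product has lost the four-membered ring. C2 is an aldehyde carbon there, doubly bonded to O1, and C6 carries the aldehyde, the changed group and the double bond to C4, which keeps its two methyl groups.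

The geometries come from the gas phase for both media; the numbers compared are electronic energies at B3LYP-D3(BJ)/def2-SVP; no lower barrier is named where the two lie within 1.0 kcal/mol; for either member a barrier is the height above the reactant at its lowest located minimum.

For the 2-pyridyl member the barrier in the gas phase is 22.8 kcal/mol, for the propanoyl member it is 19.7 kcal/mol: the propanoyl member has the lower barrier, by 3.1 kcal/mol.

In a conductor-like polarizable continuum model of toluene, the 2-pyridyl member has a barrier of 21.9 kcal/mol and the propanoyl member one of 18.7 kcal/mol; the gap is 3.2 kcal/mol, and the lower barrier is the propanoyl member's.

From the gas phase to the conductor-like model of toluene the 2-pyridyl member's barrier moves by -0.9 kcal/mol and the propanoyl member's by -1.0 kcal/mol; with its sign, as the propanoyl member's barrier less the 2-pyridyl member's, the gap reads -3.1 kcal/mol and then -3.2 kcal/mol: a move of 0.1 kcal/mol.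

Taking the counted pairs of the class together, 368 pairs of 264 reactions, the sizes of the moves have these medians: 1.0 kcal/mol for a barrier, 0.2 kcal/mol for a gap; for eight of ten gaps the move is 0.5 kcal/mol or less; the order that is called in the gas phase, in 296 pairs, stands in the conductor-like model of toluene in 289, is turned round in none and is too close to call in 7; the count takes in this pair too.

Turning to a further pair of the class, the gap in the conductor-like model of toluene is usually found within 0.5 kcal/mol of the gap in the gas phase; a barrier by itself moves by 1.0 kcal/mol in the median, at least twice as far as a gap (0.2 kcal/mol); the 0.5 kcal/mol comes from the spread of the gaps' moves and says nothing of the error of the continuum model.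

This pair's gap moves by 0.1 kcal/mol, within the allowance of 0.5 kcal/mol; the pair's order holds: the propanoyl member has the lower barrier in the gas phase and in the conductor-like model of toluene.

How often such an estimate holds was counted on some computed cases of the class; for further cases it may hold less often.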